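Start with the drawing, and look at what sits on the reacting atoms: `C[N-:9][N+:3]#[C:7]c1ccccc1.C[C:5]#[C:2]CO>>C[n:9]1[n:3][c:7](-c2ccccc2)[c:2](CO)[c:5]1C`. In `C[N-:9][N+:3]#[C:7]c1ccccc1` you find a methyl group on N9 and a phenyl ring on C7, with N3 standing between those two atoms. N3 carries the formal positive charge and N9 the formal negative charge; N3 is joined to C7 by a triple bond and to N9 by a single bond. In `C[C:5]#[C:2]CO` a methyl group sits on C5 and a hydroxymethyl group on C2, and these two carbons share a triple bond. The step drawn here, read from left to right, is a 1,3-dipolar cycloaddition of a nitrile imine to an alkyne.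

Which atoms meet? Read the labels across the arrow, and you see that C7 joins C2 and N9 joins C5. Two bonds form, then: C7-C2 and N9-C5. What happens to the two triple bonds? C2-C5 and C7-N3 are each drawn as a ring bond on the right of the arrow. And the formal charges? You find none in the product. At the saddle point the reacting atoms form a ring of five atoms. What do you get at the end of the arrow? You get `C[c:5]1[c:2](CO)[c:7](-c2ccccc2)[n:3][n:9]1C`, with a new five-membered ring that holds N9 and N3 as neighbours. In that ring N9 bears the methyl group, C5 the other methyl group, C2 the hydroxymethyl group and C7 the phenyl ring, while N3 bears no substituent.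

On geometries from B3LYP-D3(BJ)/def2-SVP throughout: electronic energies in the gas phase, with barriers from the complex of the two partners. At B3LYP-D3(BJ)/def2-SVP this step's barrier is 9.8 kcal/mol, at B3LYP-D3(BJ)/def2-TZVP 10.7 kcal/mol: a move by +0.9 kcal/mol. In its class 121 steps are computed alike, median move +0.8 kcal/mol; between 0.0 kcal/mol and +1.2 kcal/mol fall eight of ten moves: this step lies inside that span. For a next step computed alike expect the barrier at B3LYP-D3(BJ)/def2-TZVP within 0.8 kcal/mol of its barrier at B3LYP-D3(BJ)/def2-SVP plus the class's median: for eight of ten or more of the counted steps the allowance was enough. By themselves this step's two barriers differ by 0.9 kcal/mol; the sum comes to 10.6 kcal/mol with the median, 0.1 kcal/mol away: within the allowance. This step is one of the 121 steps counted.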